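The 4-bromophenyl member: `O=[C:9]1[CH2:6][C@@:7](c2ccccc2)(c2ccc(Br)cc2)[O:2]1>>O=[C:9]=[O:2].Brc1ccc([C:7](c2ccccc2)=[CH2:6])cc1`. The 4-cyanophenyl member: `N#Cc1ccc([C@@:7]2(c3ccccc3)[CH2:6][C:9](=O)[O:2]2)cc1>>N#Cc1ccc([C:7](c2ccccc2)=[CH2:6])cc1.O=[C:9]=[O:2]`. The two reactions drawn here belong to one class: read from left to right, each is a loss of carbon dioxide from a beta-lactone ([2+2] cycloreversion to an alkene).

Both reactants contain the same four-membered ring, made up of O2, C9, C6 and C7. C9 is the carbonyl carbon of the lactone: it carries the exocyclic oxygen and is bonded to the ring oxygen O2 and to the methylene carbon C6. C6 links C9 to C7, and C7 closes the ring through its bond to O2. C7 is a stereocentre with four different substituents: O2, C6, a phenyl ring and a second aryl ring. In both members the ring bonds C6-C9 and C7-O2 break, and the drawing shows no new bond between atoms that were previously unconnected. The other two ring bonds remain: C6-C7 rises to a double bond, and O2-C9 rises to a double bond.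

The one change between the members lies in the second aryl ring on C7. In the 4-bromophenyl member this ring bears a bromine atom at its para position; in the 4-cyanophenyl member it bears a cyano group there. The changed group stands on no reacting atom and next to none: it sits further off, across the aryl ring from C7. One product is common to both members: carbon dioxide, built from C9, O2 and the carbonyl oxygen. The other is an alkene with a methylene end at C6 and, on C7, the phenyl ring and the substituted aryl ring.

The geometries come from the gas phase for both media; all barriers here are electronic energies from one level, B3LYP-D3(BJ)/def2-SVP; at 1.0 kcal/mol or less a gap counts as too close to call; for either member a barrier is the height above the reactant at its lowest located minimum. For the 4-bromophenyl member the barrier in the gas phase is 27.2 kcal/mol, for the 4-cyanophenyl member it is 28.5 kcal/mol; the 4-bromophenyl member's is the lower by 1.3 kcal/mol. In a conductor-like polarizable continuum model of toluene the calculation gives 23.7 kcal/mol for the 4-bromophenyl member and 25.5 kcal/mol for the 4-cyanophenyl member: the two lie 1.8 kcal/mol apart, and the 4-bromophenyl member has the lower barrier. The barriers move by -3.5 kcal/mol for the 4-bromophenyl member and by -3.0 kcal/mol for the 4-cyanophenyl member between the gas phase and the conductor-like model of toluene; the gap, the 4-cyanophenyl member's barrier less the 4-bromophenyl member's, goes from +1.3 kcal/mol to +1.8 kcal/mol: a move of 0.5 kcal/mol. For the 196 pairs counted in this class, which 106 reactions make up, the sizes of the moves have these medians: 2.2 kcal/mol for a barrier, 0.8 kcal/mol for a gap; for eight of ten gaps the move is 1.6 kcal/mol or less; where the gap is called in the gas phase, in 151 pairs, the order holds in the conductor-like model of toluene in 145, turns in none and is too close to call in 6; this pair is one of those counted. Where a further pair of the class comes in, the gap in the conductor-like model of toluene is usually found within 1.6 kcal/mol of the gap in the gas phase; the barriers themselves move at least twice as far: 2.2 kcal/mol in the median against 0.8 kcal/mol; these numbers are on the change of medium alone, not on how true the continuum model is. Worked on this pair: a move of 0.5 kcal/mol, within the allowance of 1.6 kcal/mol; the pair's order holds: the 4-bromophenyl member has the lower barrier in the gas phase and in the conductor-like model of toluene.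

How often such an estimate holds was counted on some computed cases of the class; for further cases it may hold less often.

On the same geometries the more reliable ωB97M-V/def2-TZVP gives gas-phase barriers of 34.8 kcal/mol for the 4-bromophenyl member and 36.1 kcal/mol for the 4-cyanophenyl member.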